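One bond forms and one breaks in `C[SiH2:4][CH2:5]/[CH:9]=[CH:2]/C1OCCO1>>C[SiH2:4][C@H:2](C1OCCO1)[CH:9]=[CH2:5]`: Si4-C2 is the new bond, and Si4-C5 is lost. C5-C9 rises to a double bond, and C9-C2 drops to a single bond. The step drawn here, read from left to right, is a 1,3-silyl shift of an allylsilane. The methyl group stays on silicon, and the five-membered ring with its two oxygen atoms stays whole. In the reactant `C[SiH2]C/C=C/C1OCCO1` silicon is attached to a methylene end; in the product `C=C[C@H]([SiH2]C)C1OCCO1` it is attached to the carbon that bears the ring, and the double bond now stands at the end of the chain.

What has to be known before anyone quotes a barrier for this step? Height above which starting point, in which kind of energy, at which level of theory? And what becomes of the figure when the level changes and the structures stay as they are?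

Those questions call for a convention first. Unless something else is named, an energy here is an electronic energy at ωB97M-V/def2-TZVP on geometries from B3LYP-D3(BJ)/def2-SVP in the gas phase, and a barrier is counted from the reactant at its lowest located minimum. The calculation assigns the step a 49.1 kcal/mol barrier in electronic energy above the reactant at its lowest located minimum at ωB97M-V/def2-TZVP//B3LYP-D3(BJ)/def2-SVP in the gas phase.

A careful reader asks next for the other levels, on identical structures. Keeping the structures of the saddle point and of the minima on both sides as B3LYP-D3(BJ)/def2-SVP gave them, the barrier in electronic energy above the reactant at its lowest located minimum in the gas phase is 51.2 kcal/mol at B3LYP-D3(BJ)/def2-SVP, 50.0 kcal/mol at B3LYP-D3(BJ)/def2-TZVP, 48.8 kcal/mol at PBE0-D3(BJ)/def2-SVP, 52.3 kcal/mol at ωB97X-D/def2-SVP and 49.1 kcal/mol at ωB97M-V/def2-TZVP. How far does each one stand from the level that supplied the geometries? Three comparisons remain to be made. For the first, set against B3LYP-D3(BJ)/def2-SVP, B3LYP-D3(BJ)/def2-TZVP//B3LYP-D3(BJ)/def2-SVP lowers the barrier, counted from the reactant at its lowest located minimum, by 1.2 kcal/mol, both in electronic energy in the gas phase. For the second, set against B3LYP-D3(BJ)/def2-SVP, PBE0-D3(BJ)/def2-SVP//B3LYP-D3(BJ)/def2-SVP lowers the barrier, counted from the reactant at its lowest located minimum, by 2.4 kcal/mol, both in electronic energy in the gas phase. For the third, set against B3LYP-D3(BJ)/def2-SVP, ωB97X-D/def2-SVP//B3LYP-D3(BJ)/def2-SVP raises the barrier, counted from the reactant at its lowest located minimum, by 1.1 kcal/mol, both in electronic energy in the gas phase.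

One question remains: how do the two ends of the path compare in energy? Both ends contain the same atoms, and the drawing alone gives no energy between them. The path ends with a 0.3 kcal/mol reaction energy in electronic energy between the minima at the two ends of the path at B3LYP-D3(BJ)/def2-SVP in the gas phase. The step shows a 0.1 kcal/mol reaction energy in electronic energy between the minima at the two ends of the path at ωB97M-V/def2-TZVP//B3LYP-D3(BJ)/def2-SVP in the gas phase.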